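The forecaster thought at once of an ene-type ring closure with a saturated carbon as the giver of hydrogen. What the drawn structures show is this much. Partner A is `[CH3:4]CN[CH:3]=[O:8]`, which bears C3, C4, H4 and O8, and partner B is `[H]/[N:2]=[CH:7]\O`, which bears N2 and C7. In `C(N[CH:3]=[O:8])[CH3:4]` the carbonyl carbon C3 bears O8 and the amide nitrogen, and the ethyl chain on that nitrogen ends in C4, which carries H4. In `[H]/[N:2]=[CH:7]\O` N2 is doubly bonded to C7, and C7 carries a hydroxyl group. To reach `O[CH:7]1[NH:2][CH:3]([OH:8])NC[CH2:4]1`, C3-N2 forms, C7-C4 forms and O8-H4 forms, while C4-H4 breaks. The product is a ring of six atoms with a hydroxyl group on C3 and another on C7.

The forecaster reasoned that the hydrogen on C4 had nothing next to it that could loosen it. It reasoned that C4 would have to bind C7 while giving up H4. The forecaster judged the amide carbon a poor target for the imine nitrogen, since its own nitrogen should already feed it electron density. The three new sigma bonds were expected to repay only part of what the lost pi bonds and the carbon-hydrogen bond cost, so the forecaster pictured a reaction roughly balanced in energy. A single motion that aligns the reacting centres and cleaves such a carbon-hydrogen bond should, the forecaster argued, meet a very high barrier. From the balanced energy the forecaster inferred that the transition state would be central. The hydrogen was expected to stand about midway between C4 and O8, with the breaking bond stretched and the forming bond still somewhat long.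

Now to the optimised saddle point, where the reacting atoms form a ring of six atoms. The hydrogen transfer comes up at once. The bond to be given up starts with C4-H4 at 1.10 Å at the reactant end of the path, and the saddle point has C4-H4 at 1.50 Å at the transition state. On this stretch, the forecast of 1.38 Å for C4-H4 is 0.12 Å shorter than the calculated value and counts as a hit. On the oxygen side the same structure shows O8-H4 at 1.17 Å. The forecast of 1.28 Å for O8-H4 is 0.11 Å longer than the calculated value and counts as a hit. The two bonds between the heavy atoms appear in the calculation as C3-N2 at 1.59 Å and C7-C4 at 2.52 Å.

Lengths of unlike bonds are awkward to set side by side, and bond orders serve here; charges are IAO charges and bond orders are Wiberg bond orders in the IAO basis. For the nitrogen-carbon contact, C3-N2 has covered 75% of the way to its product bond order at the transition state, and for the carbon-carbon contact, C7-C4 has covered 23% of the way to its product bond order. For the hydrogen, C4-H4 has covered 59% of the way to its product bond order, and O8-H4 has covered 56% of the way to its product bond order. As to the sequence, along the path C7-C4 lags behind C3-N2, and the path runs in one stage. Over the whole set, on average the four forming and breaking bonds stand at 53% of their change in bond order at the transition state. Regarding the place of the saddle point on the path, the blind forecast that the transition state would be central holds: the saddle point is central.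

The flow of charge between the two molecules is also at hand: partner B has given up 0.36 e of charge at the transition state.

The remaining question is the height of the climb. A word on conventions: what follows is electronic energy at B3LYP-D3(BJ)/def2-SVP in the gas phase wherever nothing else is named, with each barrier counted from the separated molecules. Splitting the energy at the saddle point into what each molecule pays to reach its shape there and what the two shapes give back on meeting, the computed result is that the electronic distortion energy of partner B at B3LYP-D3(BJ)/def2-SVP in the gas phase, 7.8 kcal/mol, is smaller than that of partner A, 101.6 kcal/mol. The return is an electronic interaction energy of -38.9 kcal/mol between the two distorted partners at the transition state at B3LYP-D3(BJ)/def2-SVP in the gas phase. The climb itself comes out as a barrier in electronic energy above the separated molecules at B3LYP-D3(BJ)/def2-SVP in the gas phase that comes to 70.5 kcal/mol. Against this number, the blind forecast of 55.0 kcal/mol for the barrier in electronic energy above the separated molecules at B3LYP-D3(BJ)/def2-SVP in the gas phase lies 15.5 kcal/mol under the calculated value.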